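I read the drawing first: `CN(C)c1ccc([C@@H]2[C:8](CC(O)=O)CSc3c2sc(=O)[nH]3)cc1.O(C)C(=O)[CH:3]=[CH2:5]>>[CH2:5]([C@:8]1(CC(=O)O)[C@@H](c2ccc(N(C)C)cc2)c2c(SC1)[nH]c(s2)=O)[CH:3]C(OC)=O`. C8 is the radical carbon of the substrate. It bears a methylene that leads to the carboxylic acid, a ring methylene bound to sulfur, and a ring carbon that carries the dimethylaminophenyl group. C5 is the methylene end of the methyl acrylate. C3 is its other alkene carbon, and it carries the ester group.

What has to change? C8-C5 forms. C5-C3 becomes a single bond. In the product C3 carries the radical. In kind, the step is an addition of a carbon radical to an alkene that carries an acceptor group.

The forecaster reasoned that three alkyl-type substituents would make C8 a fairly nucleophilic radical. It reasoned that the ester group would lower the acceptor orbital of the alkene. The forecaster expected this polar match to favour addition at the methylene end. Against this, C8 should have to pyramidalise into a quaternary centre. The forecaster expected that cost to raise the barrier above that of a simple tertiary radical. The forecaster judged that the step should be clearly exothermic. It reasoned that the transition state should therefore come early with a long forming bond.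

Now the transition state. The computation finds a C8-C5 length of 2.32 Å at the saddle point. The forecast of 2.31 Å for C8-C5 lay 0.01 Å too short.

Next, the alkene bond. I line up C5-C3 measuring 1.33 Å at the reactant end, C5-C3 measuring 1.35 Å in the transition structure and C5-C3 measuring 1.48 Å at the path's end. In the same picture I have C8-C5 of length 1.56 Å at the product end of the path.

How high is the step? Here the measure is gas-phase electronic energy, from the complex of the two partners. The source of both geometries and energies is the neural network potential OrbMol v2. I write down a barrier that comes to 5.1 kcal/mol. The blind guess of 9.0 kcal/mol for the barrier lay 3.9 kcal/mol too high. The barrier counts from one arrangement and conformer of the partners, and a lower one may exist.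

Where does the step finish? I note a -23.3 kcal/mol reaction energy from start to end of the path. The potential approximates ωB97M-V in def2-TZVPD.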